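Which bonds have to be made and broken in `Cl[B:6](Cl)[CH2:8]/[CH:1]=[CH:4]/C1CCC1>>Cl[B:6](Cl)[C@@H:4](C1CCC1)[CH:1]=[CH2:8]`? B6-C4 is the new bond on the product side, and B6-C8 is lost.

As drawn, from left to right, this step is a 1,3-borotropic shift of an allylboron compound.

What is the molecule on the left? In `Cl[B:6](Cl)[CH2:8]/[CH:1]=[CH:4]/C1CCC1` a chain of three carbon atoms, C8, C1 and C4, carries a boron atom at one end. B6 bears two chlorine atoms and is bonded to the methylene carbon C8. C1 and C4 share a double bond, drawn trans, with C8 and the ring on opposite sides of it. C1 bears one hydrogen; C4 bears one hydrogen and a cyclobutyl group. That group is a saturated ring of four carbon atoms.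

What is the molecule on the right? In `[CH2:8]=[CH:1][C@@H:4]([B:6](Cl)Cl)C1CCC1` the boron atom B6 is bonded to C4. C4 also holds a hydrogen, the cyclobutyl group and C1, and it is a stereocentre with the configuration as drawn.

What becomes of the carbon chain? C1-C4 drops to a single bond, and C8-C1 rises to a double bond. C8 is now a methylene end with two hydrogens, and with C1 it makes up a vinyl group on C4.

The geometries come from B3LYP-D3(BJ)/def2-SVP and stay the same at both levels; the energies are electronic, in the gas phase; by reaction energy is meant the difference between the reactant and the product, each at its lowest located minimum.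

This step's reaction energy reads 4.5 kcal/mol at B3LYP/def2-SVP and 2.2 kcal/mol at B3LYP-D3(BJ)/def2-SVP; the shift is -2.3 kcal/mol.

Among the 211 steps counted for this class, the median shift is -1.9 kcal/mol and eight of ten fall between -2.9 kcal/mol and -0.8 kcal/mol; this step is among those counted and lies inside that span.

As to a further step of the class, its reaction energy at B3LYP/def2-SVP less 1.9 kcal/mol stands for the one at B3LYP-D3(BJ)/def2-SVP, with a margin of 1.1 kcal/mol, as far as that span reaches from the median; what the margin covers is the shift's spread among the counted steps, not the error of either level.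

Applied to this step, the rule turns 4.5 kcal/mol into 2.6 kcal/mol (less 1.9 kcal/mol); at B3LYP-D3(BJ)/def2-SVP the calculation gives 2.2 kcal/mol, 0.4 kcal/mol away, inside the margin.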